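`C[Se@@:9](=[O:8])[CH2:7]/[CH:1]=[CH:4]/c1ccccc1F`

One bond has to be made, C4-O8, and one has to be broken, C7-Se9, in the reaction as drawn: `C[Se@@:9](=[O:8])[CH2:7]/[CH:1]=[CH:4]/c1ccccc1F>>C[Se:9][O:8][C@@H:4](c1ccccc1F)[CH:1]=[CH2:7]`. As drawn, from left to right, this step is a [2,3]-sigmatropic rearrangement of an allylic sulfoxide or selenoxide (the Mislow-Evans type). The reactant is an allylic selenoxide: Se9 carries a methyl group, the doubly bonded O8 and the methylene carbon C7, and it is drawn as a stereocentre. C7 is joined to C1, and C1 is joined by a double bond, drawn trans, to C4. C4 bears one hydrogen and a phenyl ring with fluorine on the ring carbon next to the point of attachment. The product is an open chain in which the methyl group is bonded to Se9, and Se9 links through O8 to C4. C4 is now the stereocentre as drawn, with O8, one hydrogen, the fluorophenyl ring and C1 around it. C1 carries one hydrogen, and C7 is a terminal methylene. Between the two sides, C1-C7 rises to a double bond, C4-C1 drops to a single bond and Se9-O8 drops to a single bond. One set of geometries, optimised at B3LYP-D3(BJ)/def2-SVP, serves both levels; the comparison is of electronic energies in the gas phase; reaction energies are differences between the reactant and the product, each at its lowest located minimum. From B3LYP-D3(BJ)/def2-SVP to ωB97M-V/def2-TZVP this step's reaction energy goes from -13.5 kcal/mol to -12.7 kcal/mol; the shift is +0.8 kcal/mol. Over 139 counted steps of this class, shifts run from +2.1 kcal/mol to +10.7 kcal/mol in eight cases of ten, with a median of +8.8 kcal/mol; this step, one of those counted, lies under that span. With a further step of this class in hand, add 8.8 kcal/mol to its reaction energy at B3LYP-D3(BJ)/def2-SVP to estimate the one at ωB97M-V/def2-TZVP, usually to within 6.7 kcal/mol (how far that span reaches from its median); the margin tells how well the one level can stand in for the other in this class, not how accurate either is. This step by the rule: -13.5 kcal/mol plus 8.8 kcal/mol comes to -4.7 kcal/mol; at ωB97M-V/def2-TZVP the calculation gives -12.7 kcal/mol; the two values lie 8.0 kcal/mol apart, outside the margin.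

How often such an estimate holds was counted on some computed cases of the class; for further cases it may hold less often.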